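Look with me at the reaction as drawn: `CC[C:7](=O)[N:4](C)/[CH:5]=[N:6]/c1ccc(C#N)cc1>>CC[C:7](=O)[N:6](c1ccc(C#N)cc1)/[CH:5]=[N:4]/C`. What sits on the reacting atoms? C7 is the carbonyl carbon of a propanoyl group, and it stands on N4. N4 also carries a methyl group. C5 carries one hydrogen and links N4 to N6, and N6 carries a benzene ring with a cyano group para to N6. As drawn, from left to right, this step is a 1,3-shift of an acyl group between the two nitrogens of an amidine. Which bonds change? C7-N6 forms and C7-N4 breaks. In the drawing, N4-C5 rises to a double bond and C5-N6 drops to a single bond. So the propanoyl group ends up on the nitrogen with the ring, and the nitrogen with the methyl group ends up doubly bound to C5.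

The saddle point and the minima on both sides were optimised at B3LYP-D3(BJ)/def2-SVP. Every other level you meet today is a single point on those geometries. That leaves you three questions. How high is the barrier at the geometry's own level? What do the other levels give on the same structures? And how far does each of them lie from the geometry's own value?

Before any energy, note the setting, unless another is named: electronic energy, B3LYP-D3(BJ)/def2-SVP, the gas phase, with a barrier measured from the reactant at its lowest located minimum. Start at the geometry's own level, where the calculation gives a 37.0 kcal/mol barrier at B3LYP-D3(BJ)/def2-SVP in the gas phase, in electronic energy, above the reactant at its lowest located minimum. What happens when you change the basis set alone? That single point yields a 37.6 kcal/mol barrier at B3LYP-D3(BJ)/6-31G(d)//B3LYP-D3(BJ)/def2-SVP in the gas phase, in electronic energy, above the reactant at its lowest located minimum. Now hold that basis set and change the functional. Next comes a 40.8 kcal/mol barrier at M06-2X/6-31G(d)//B3LYP-D3(BJ)/def2-SVP in the gas phase, in electronic energy, above the reactant at its lowest located minimum. Then you take a further functional with a further basis set, and you have a 36.2 kcal/mol barrier at PBE0-D3(BJ)/def2-TZVP//B3LYP-D3(BJ)/def2-SVP in the gas phase, in electronic energy, above the reactant at its lowest located minimum. The final level, again with its own functional and basis set, brings a 38.7 kcal/mol barrier at ωB97X-D/6-311+G(d,p)//B3LYP-D3(BJ)/def2-SVP in the gas phase, in electronic energy, above the reactant at its lowest located minimum.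

Now turn to the far end of the path, the product with the propanoyl group on N6. Where does it lie against the reactant? Your starting level has a reaction energy of 5.6 kcal/mol at B3LYP-D3(BJ)/def2-SVP in the gas phase, in electronic energy, between the reactant and the product, each at its lowest located minimum. The change of basis set gives a reaction energy of 5.5 kcal/mol at B3LYP-D3(BJ)/6-31G(d)//B3LYP-D3(BJ)/def2-SVP in the gas phase, in electronic energy, between the reactant and the product, each at its lowest located minimum. The change of functional brings a reaction energy of 5.4 kcal/mol at M06-2X/6-31G(d)//B3LYP-D3(BJ)/def2-SVP in the gas phase, in electronic energy, between the reactant and the product, each at its lowest located minimum. The third single point gives a reaction energy of 5.9 kcal/mol at PBE0-D3(BJ)/def2-TZVP//B3LYP-D3(BJ)/def2-SVP in the gas phase, in electronic energy, between the reactant and the product, each at its lowest located minimum. The final level has a reaction energy of 4.9 kcal/mol at ωB97X-D/6-311+G(d,p)//B3LYP-D3(BJ)/def2-SVP in the gas phase, in electronic energy, between the reactant and the product, each at its lowest located minimum.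

Back to the barrier, then, for your third question, with the levels in the same order. Start with the change of basis set: in electronic energy in the gas phase, the change from B3LYP-D3(BJ)/def2-SVP to B3LYP-D3(BJ)/6-31G(d)//B3LYP-D3(BJ)/def2-SVP moves the barrier, counted from the reactant at its lowest located minimum, by 0.6 kcal/mol: the two values count as about the same. Take the change of functional next: in electronic energy in the gas phase, the change from B3LYP-D3(BJ)/def2-SVP to M06-2X/6-31G(d)//B3LYP-D3(BJ)/def2-SVP raises the barrier, counted from the reactant at its lowest located minimum, by 3.8 kcal/mol. For the third single point, in electronic energy in the gas phase, the change from B3LYP-D3(BJ)/def2-SVP to PBE0-D3(BJ)/def2-TZVP//B3LYP-D3(BJ)/def2-SVP moves the barrier, counted from the reactant at its lowest located minimum, by 0.8 kcal/mol: the two values count as about the same. And for the final level, in electronic energy in the gas phase, the change from B3LYP-D3(BJ)/def2-SVP to ωB97X-D/6-311+G(d,p)//B3LYP-D3(BJ)/def2-SVP raises the barrier, counted from the reactant at its lowest located minimum, by 1.7 kcal/mol.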